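`C[C-:4]1[N+:8](=[CH2:9])[CH2:2][C@H:6](N)[CH2:7]1`

Two bonds have to break: C7-C6 breaks and N8-C2 breaks. Nothing new is made between atoms that were apart. The starting molecule is `C[C-:4]1[N+:8](=[CH2:9])[CH2:2][C@H:6](N)[CH2:7]1`, a five-membered ring built of C4, N8, C2, C6 and C7. C4 carries a methyl group and a formal negative charge. N8 carries a formal positive charge and an exocyclic methylene, C9. C6 carries the amino group.

What is left when these two ring bonds are gone? The ring divides into a piece of three ring atoms and a piece of two. C7, C4 and N8 stay joined and keep C9 and the methyl group, which gives `C[C:4]([N:8]=[CH2:9])=[CH2:7]`. C6 and C2 stay joined and keep the amino group, which gives `N[CH:6]=[CH2:2]`. In the drawn products C4-C7 rises to a double bond, and C6-C2 rises to a double bond as well. The formal charges of the starting ring are absent from both products.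

Three things are open. Where on the path does the transition state lie? How do the two breaking bonds stand relative to one another there? How high is the barrier?

Two conventions are needed to follow the path. For the bonds, by bond order is meant the Wiberg bond order in the IAO basis. For the energies, unless something else is named, an energy here is an electronic energy at B3LYP-D3(BJ)/def2-SVP in the gas phase, and a barrier is counted from the minimum at the reactant end of the path.

The place to begin is the reactant end of the stretch, with an eye on the two ring bonds that flank the fragment made of C6 and C2. In the calculation, 2% into the stretch of the path in which the bonds change, the electronic energy at B3LYP-D3(BJ)/def2-SVP in the gas phase stands at 14.3 kcal/mol above the minimum at the reactant end of the path; C7-C6 is 1.56 Å long (bond order 0.95), N8-C2 is 1.66 Å long (0.86).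

Does the molecule rest anywhere on the way to the two fragments? According to the computed profile, the path runs in one stage.

Where, then, is the top? On this path, the transition state comes at 53% of the stretch of the path in which the bonds change. With the bond changes as the measure, judged by how far the bond changes have come, the transition state is central.

At the top, the things to look at are again the two ring bonds, their lengths and their bond orders. There, 53% into the stretch of the path in which the bonds change, the electronic energy at B3LYP-D3(BJ)/def2-SVP in the gas phase stands at 44.0 kcal/mol above the minimum at the reactant end of the path; C7-C6 is 2.02 Å long (bond order 0.49), N8-C2 is 2.19 Å long (0.32).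

Which of the two has come further at this point? The bond orders settle it: at the transition state, C7-C6 is less advanced than N8-C2. Each bond also has its own midpoint on the path. For the carbon-nitrogen bond, N8-C2 is half changed at 38% of the stretch of the path in which the bonds change. For the carbon-carbon bond, C7-C6 is half changed at 53% of that stretch.

How high is the climb, then? The path's own top corresponds to a barrier of 44.0 kcal/mol in electronic energy above the minimum at the reactant end of the path at B3LYP-D3(BJ)/def2-SVP in the gas phase. A single-point energy on the same geometries yields a barrier of 50.3 kcal/mol in electronic energy above the minimum at the reactant end of the path at ωB97M-V/def2-TZVP//B3LYP-D3(BJ)/def2-SVP in the gas phase.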